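`C/[CH:8]=[CH:11]/[CH2:5][O:3][c:1]1cc[c:10](C(=O)C(F)(F)F)[cH:2][cH:9]1`

Which groups sit at the reacting atoms? C1 of the ring carries the ether oxygen O3, and O3 is bonded to C5, the methylene end of a butenyl chain. C5 is joined to C11, C11 is double-bonded to C8, and C8 bears a methyl group. C9 is a ring carbon next to C1 and bears a hydrogen. C10, across the ring from C1, carries the trifluoroacetyl group. As drawn, the reaction is `C/[CH:8]=[CH:11]/[CH2:5][O:3][c:1]1cc[c:10](C(=O)C(F)(F)F)[cH:2][cH:9]1>>C[C@@H:8]([CH:11]=[CH2:5])[C@H:9]1[C:1](=[O:3])C=C[C:10](C(=O)C(F)(F)F)=[CH:2]1`. As drawn, from left to right, this step is a Claisen-type [3,3]-sigmatropic rearrangement of an allyl vinyl or allyl aryl ether, sulfide or amine.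

Which bonds must change? C9-C8 forms and O3-C5 breaks. C1-O3 rises to a double bond and C5-C11 rises to a double bond, while C11-C8 drops to a single bond. In the ring, C9-C1 and C9-C2 drop to single bonds and C2-C10 rises to a double bond. The transition state of this path is a boat: six of the labelled atoms form a ring, lying roughly as in the boat form of cyclohexane.

What would one expect from these structures? The forecaster reasoned that losing its aromatic character would cost the ring energy at the barrier, and it argued that a boat should add a further penalty over a chair. The forecaster expected O3-C5 to break ahead of C9-C8 because the chain would gain allylic stabilisation and the oxygen-bearing fragment would be stabilised by the electron-poor ring. It reasoned that the same loss of aromatic character should make the transition state resemble the product, so the transition state should be late. No intermediate was expected, and the forecaster concluded that the path would run in one stage.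

Now the path, from its reactant end. Unless something else is named, an energy here is an electronic energy at B3LYP-D3(BJ)/def2-SVP in the gas phase and a barrier is counted from the minimum at the reactant end of the path. Bond orders are Wiberg bond orders in the IAO basis. Along it, look at C9-C8 and O3-C5: the point at 26% of the stretch of the path in which the bonds change has an electronic energy at B3LYP-D3(BJ)/def2-SVP in the gas phase of 28.6 kcal/mol above the minimum at the reactant end of the path, with 2.64 Å for C9-C8 (bond order 0.08), 1.94 Å for O3-C5 (0.51).

Where does the transition state lie? The transition state is reached at 59% of the stretch of the path in which the bonds change. The same two bonds, C9-C8 and O3-C5, are the ones to read there: the point at 59% of the stretch of the path in which the bonds change has an electronic energy at B3LYP-D3(BJ)/def2-SVP in the gas phase of 35.1 kcal/mol above the minimum at the reactant end of the path, with 2.30 Å for C9-C8 (bond order 0.33), 2.39 Å for O3-C5 (0.15). The blind forecast that the transition state would be late holds: judged by how far the bond changes have come, the transition state is late.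

Do the two bonds change together or one after the other? The forecast that O3-C5 would change before C9-C8 along the path holds: along the path C9-C8 lags behind O3-C5. O3-C5 has made half of its change by 30% of the stretch of the path in which the bonds change, and C9-C8 has made half of its change by 70% of that stretch.

How high is the saddle point? The calculation gives a barrier of 42.4 kcal/mol at ωB97M-V/def2-TZVP//B3LYP-D3(BJ)/def2-SVP in the gas phase, in electronic energy, above the minimum at the reactant end of the path. Beside it stands a barrier of 35.1 kcal/mol at B3LYP-D3(BJ)/def2-SVP in the gas phase, in electronic energy, above the minimum at the reactant end of the path. On the height of the climb, the blind forecast of 33.0 kcal/mol for the barrier in electronic energy above the minimum at the reactant end of the path at B3LYP-D3(BJ)/def2-SVP in the gas phase came out 2.1 kcal/mol too low.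

Turning to the form of the path, the blind forecast that the path would run in one stage holds: the path has a single stage.

The point at 59% of the stretch of the path in which the bonds change is not the path's end: its energy stands 18.6 kcal/mol above the minimum at the product end of the path. The step has a 16.5 kcal/mol reaction energy at B3LYP-D3(BJ)/def2-SVP in the gas phase, in electronic energy, between the minima at the two ends of the path.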